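`COC(=O)C[S@:7](=[O:5])[S:4][CH3:1]`

Five atoms make up the ring in which the bonds change at the saddle point, H1, C1, S4, S7 and O5, in the reaction `COC(=O)C[S@:7](=[O:5])[S:4][CH3:1]>>COC(=O)C[S:7][OH:5].[S:4]=[CH2:1]`. As drawn, from left to right, this step is a syn elimination of a thiosulfinate over five centres, giving a thiocarbonyl compound and a sulfenic acid. The reactant `COC(=O)C[S@:7](=[O:5])[S:4][CH3:1]` has S7 as its stereocentre: S7 bears the doubly bonded O5 and the methylene carbon of a methyl ester group, and a single bond joins it to S4, which carries the methyl carbon C1 with H1 among its three hydrogens. The H1-C1 and S4-S7 bonds break, and the H1-O5 bond forms. C1-S4 rises to a double bond, and S7-O5 drops to a single bond. The products are `COC(=O)C[S:7][OH:5]`, with O5 and H1 as a hydroxyl group on S7, and `[CH2:1]=[S:4]`, with two hydrogens on C1. B3LYP-D3(BJ)/def2-SVP, gas phase, for energies, geometries and harmonic frequencies alike; in this class one molecule passes through the saddle point, and both barriers count from the reactant at its lowest located minimum. The zero-point energy is the vibrational energy left at absolute zero; the saddle point's share less the starting point's is added to the electronic barrier. A barrier of 13.5 kcal/mol with zero-point energy stands beside this step's electronic barrier of 16.8 kcal/mol: the correction is -3.3 kcal/mol. The class is counted over 96 steps: their median correction is -3.5 kcal/mol, and four in five of them fall between -3.9 kcal/mol and -3.3 kcal/mol; the step told here lies at the upper end of that range. The class's lesson for a further step: electronic barrier less 3.5 kcal/mol for the barrier with zero-point energy; a margin of 0.4 kcal/mol covered at least four in five counted steps. What the median correction gives here, 13.3 kcal/mol, misses the computed 13.5 kcal/mol by 0.2 kcal/mol: inside the margin. The def2-SVP basis is too small for the bonds of oxidised sulfur. With the geometries unchanged, a better level, ωB97M-V/def2-TZVP, gives this step an electronic barrier of 28.0 kcal/mol.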